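What the forecaster could see was a pair of drawn structures and the list of bonds that change; what it could not see was any number from the calculation. The step as drawn is `O=[C:2]1[CH:6]=[C:8](Cl)[C@@H:1]1c1ccncc1>>O=[C:2]=[CH:6]/[C:8](Cl)=[CH:1]\c1ccncc1`. The step drawn here, read from left to right, is an electrocyclic ring opening of a cyclobutenone to a vinylketene.

Read the left side first. A four-membered ring holds C2, C6, C8 and C1. C2 carries the carbonyl oxygen, C6 carries one hydrogen and is double-bonded to C8, C8 carries the chlorine, and C1 carries one hydrogen and the pyridyl ring. On the right side the ring is gone. C2 sits in a cumulated unit with the oxygen and C6, and C8 is double-bonded to C1. So C2-C1 breaks, C2-C6 rises to a double bond, C6-C8 drops to a single bond and C8-C1 rises to a double bond. One bond breaks and none forms.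

The forecaster reasoned that the whole cost would lie in stretching C2-C1. It expected the pyridyl ring on C1 to conjugate with the new double bond and so to make that stretch cheaper than in a bare ring. The chlorine on C8 was thought to give a small extra help. The forecaster thought the tight four-membered ring would supply the main driving force. It reasoned that much of the energy locked in the ring would be let go as the bond lengthened, so the transition state should come before the bond was entirely gone. The forecaster guessed a figure for C2-C1 at the transition state, between a normal single bond and the open separation in the product. The forecaster concluded that the barrier should come in under that of a bare ring, and that the transition state should sit centrally on the path. It guessed a figure for the barrier as well.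

Now the calculation, beginning with the bond that must go. The optimised structures have C2-C1 at 1.59 Å at the reactant end of the path, then C2-C1 at 2.15 Å at the transition state. The forecast of 2.10 Å for C2-C1 was 0.05 Å too short, which counts as a hit.

The next question concerns the two ends of that bond and the rest of the chain. The bond orders are of Wiberg's kind, in the IAO basis and the charges are IAO charges, at B3LYP-D3(BJ)/def2-SVP. At the carbonyl end of the bond the figures are C2 with a charge of 0.38 e at the reactant end of the path and C2 with a charge of 0.43 e at the transition state. At the pyridyl end the same two points give C1 with a charge of -0.17 e at the reactant end of the path and C1 with a charge of -0.24 e at the transition state.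

How far has each bond travelled by the top of the climb? The breaking bond shows a C2-C1 bond order of 0.37. The structure also carries a C2-C6 bond order of 1.30, a C6-C8 bond order of 1.43 and a C8-C1 bond order of 1.25. C2-C1 has covered 61% of the way to its product bond order. On the place of the transition state along the path, the blind forecast that the transition state would be central does not hold: the transition state is late. The path runs in one stage.

That leaves the energy of the step. To count it, the level is ωB97M-V/def2-TZVP//B3LYP-D3(BJ)/def2-SVP in the gas phase and the energies are given in electronic energy, unless something else is named; a barrier is counted from the minimum at the reactant end of the path. The overall balance of the step is a reaction energy in electronic energy between the minima at the two ends of the path at ωB97M-V/def2-TZVP//B3LYP-D3(BJ)/def2-SVP in the gas phase that comes to -0.8 kcal/mol. The climb out of the ring is a barrier of 26.0 kcal/mol in electronic energy above the minimum at the reactant end of the path at ωB97M-V/def2-TZVP//B3LYP-D3(BJ)/def2-SVP in the gas phase. The blind forecast of 26.0 kcal/mol for the barrier in electronic energy above the minimum at the reactant end of the path at ωB97M-V/def2-TZVP//B3LYP-D3(BJ)/def2-SVP in the gas phase was exactly right, which counts as a hit.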